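A: Take the step as drawn: `CC[B:2](CC)[C@H:5]1[CH:6]=[CH:3][C:9](F)=[CH:7]1>>CC[B:2](CC)[C@@H:6]1[CH:5]=[CH:7][C:9](F)=[CH:3]1`. The ring has five carbons. Boron carries two ethyl groups and stands on C5, which also bears one hydrogen. The ring neighbours of C5 are C6 and C7. On the left, C6 bears one hydrogen and is double-bonded to C3. Fluorine stands on C9, which is bonded to C3 and C7.

B: And which bonds have to change to reach the right-hand side?

A: B2-C5 breaks and B2-C6 forms. C5 and C6 are ring neighbours on both sides, so boron moves to the adjacent carbon. C6-C3 and C9-C7 drop to single bonds, while C5-C7 and C3-C9 rise to double bonds. As drawn, from left to right, this step is a [1,5]-sigmatropic shift of a boryl group around a cyclopentadiene ring. The two sides of this step are mirror images of one molecule, which a drawing without stereo marks does not show: the step is degenerate.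

B: Then the open questions concern the climb. How high is the saddle point between the two sides? From where is that height counted? What happens to it under another level or medium?

A: One convention comes ahead of the numbers. Unless the sentence names something else, read every energy as electronic energy at ωB97M-V/def2-TZVP on geometries from B3LYP-D3(BJ)/def2-SVP in the gas phase and every barrier as measured from the reactant at its lowest located minimum. The climb to the saddle point comes out as a 5.8 kcal/mol barrier at ωB97M-V/def2-TZVP//B3LYP-D3(BJ)/def2-SVP in the gas phase, in electronic energy, above the reactant at its lowest located minimum.

B: The path itself begins at a minimum of its own. What does a count from there give?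

A: That starting point yields a 5.0 kcal/mol barrier at ωB97M-V/def2-TZVP//B3LYP-D3(BJ)/def2-SVP in the gas phase, in electronic energy, above the minimum at the reactant end of the path.

B: Now keep the structures and change the level. What does each one give?

A: One set of structures, the saddle point and the minima on both sides as optimised at B3LYP-D3(BJ)/def2-SVP, gives a barrier in electronic energy above the reactant at its lowest located minimum in the gas phase of 6.1 kcal/mol at B3LYP-D3(BJ)/def2-SVP, 4.3 kcal/mol at M06-2X/6-31G(d), 4.8 kcal/mol at M06-2X/def2-TZVP, 4.2 kcal/mol at PBE0-D3(BJ)/def2-TZVP and 5.8 kcal/mol at ωB97M-V/def2-TZVP.

B: And how does each stand against the level that produced the geometries?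

A: Set against B3LYP-D3(BJ)/def2-SVP, M06-2X/6-31G(d)//B3LYP-D3(BJ)/def2-SVP lowers the barrier, counted from the reactant at its lowest located minimum, by 1.8 kcal/mol; both barriers are in electronic energy in the gas phase. Next, set against B3LYP-D3(BJ)/def2-SVP, M06-2X/def2-TZVP//B3LYP-D3(BJ)/def2-SVP lowers the barrier, counted from the reactant at its lowest located minimum, by 1.3 kcal/mol; both barriers are in electronic energy in the gas phase. Then, set against B3LYP-D3(BJ)/def2-SVP, PBE0-D3(BJ)/def2-TZVP//B3LYP-D3(BJ)/def2-SVP lowers the barrier, counted from the reactant at its lowest located minimum, by 1.9 kcal/mol; both barriers are in electronic energy in the gas phase.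

B: Last comes the medium. How far does the barrier move once a continuum surrounds the molecule?

A: For the first solvent, going from the gas phase to a conductor-like polarizable continuum model of acetonitrile at B3LYP-D3(BJ)/def2-SVP, in electronic energy, moves the barrier, counted from the reactant at its lowest located minimum, by 0.1 kcal/mol: the two values count as about the same. With the second model of that solvent, going from the gas phase to the SMD (solvation model based on density) continuum model of acetonitrile at B3LYP-D3(BJ)/def2-SVP, in electronic energy, moves the barrier, counted from the reactant at its lowest located minimum, by 0.1 kcal/mol: the two values count as about the same.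

B: And the other solvent?

A: Here, going from the gas phase to a conductor-like polarizable continuum model of toluene at B3LYP-D3(BJ)/def2-SVP, in electronic energy, moves the barrier, counted from the reactant at its lowest located minimum, by 0.1 kcal/mol: the two values count as about the same. With its second model, going from the gas phase to the SMD (solvation model based on density) continuum model of toluene at B3LYP-D3(BJ)/def2-SVP, in electronic energy, moves the barrier, counted from the reactant at its lowest located minimum, by 0.1 kcal/mol: the two values count as about the same.

B: Where does the step lead?

A: The path ends on a reaction energy of 0.4 kcal/mol at B3LYP-D3(BJ)/def2-SVP in the gas phase, in electronic energy, between the minima at the two ends of the path.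

B: The step ends on a reaction energy of 0.3 kcal/mol at ωB97M-V/def2-TZVP//B3LYP-D3(BJ)/def2-SVP in the gas phase, in electronic energy, between the minima at the two ends of the path.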